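In `[CH:9]#[CH:7].C1CC([S:1][OH:6])C1>>C1CC([S@:1]([CH:7]=[CH2:9])=[O:6])C1`, the sulfur S1 carries two groups: a cyclobutyl ring, joined through a ring carbon, and a hydroxyl group made up of O6 and its hydrogen H6. That makes this molecule cyclobutanesulfenic acid. The ring carbon on S1 bears one hydrogen and stands between two ring methylene groups, and a third methylene group closes the ring of four carbons. The partner is ethyne, the smallest alkyne. C7 and C9 are joined by the triple bond, each bears one hydrogen, and neither carries a substituent. In this step O6-H6 breaks, C9-H6 forms and C7-S1 forms. H6 passes from the oxygen to C9, and S1 takes hold of the other end of the alkyne. What is new in the product is a vinyl sulfoxide unit: S1 bears a vinyl group through C7 and a double bond to O6, while C7 and C9 are joined by a double bond.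

For this reaction's class there is a card (the numbers of one class's reactions, counted together), made from 38 reactions that we computed ourselves; as drawn, each is a syn addition of a sulfenic acid to an alkyne over five centres, giving the vinyl sulfoxide; all of them pair ethyne or a terminal alkyne with methanesulfenic acid or another sulfenic acid; they have 5 to 9 non-hydrogen atoms in all. From one of the card's reactions to the next the group on the triple bond and the group on the sulfur of a sulfenic acid change. A barrier counts from the separated molecules; all energies are electronic, at ωB97M-V/def2-TZVP//B3LYP-D3(BJ)/def2-SVP in the gas phase. Half of the card's barriers lie under 13.2 kcal/mol, half over it; the middle eight tenths reach from 8.6 kcal/mol to 15.7 kcal/mol. As an estimate for a member left out, the median of the others has a mean absolute error of 1.9 kcal/mol; for 61% of the members it lies within two kcal/mol. For this reaction, left out of the count, the card says 13.1 kcal/mol. The calculation on this reaction itself puts the barrier at 13.2 kcal/mol. This barrier lies inside the span in which eight of ten of the card's barriers lie. By 0.1 kcal/mol the estimate is too low: a miss smaller than the card's mean error, 1.9 kcal/mol. At the saddle point, C9-H6: between 1.43 Å and 1.59 Å in eight of ten of the card's reactions, 1.45 Å by the card's estimate, 1.50 Å in the calculation; C7-S1: between 2.32 Å and 2.42 Å in eight of ten of the card's reactions, 2.38 Å by the card's estimate, 2.35 Å in the calculation; O6-H6: between 1.08 Å and 1.17 Å in eight of ten of the card's reactions, 1.16 Å by the card's estimate, 1.13 Å in the calculation.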